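A first look at the structures takes in `C1CC([C@H:10]([C:4](=[O:7])[O-:8])[N+:1](=[O:2])[O-:6])C1>>[O:7]=[C:4]=[O:8].C1CC(/[CH:10]=[N+:1](/[O-:2])[O-:6])C1`.

The step drawn here, read from left to right, is a loss of carbon dioxide from a nitroacetate anion.

What happens to the electrons of the bond that goes? The forecaster reasoned that the electron pair of C4-C10 would stay on C10. It thought that carbon dioxide would leave as a neutral molecule. It expected the charge of the carboxylate to pass onto C10 and spread at once into the nitro group. The forecaster concluded that the nitro group would be the key actor and would let the step run with no further reagent.

What do the drawings themselves hold? On the left stands one anion. C10 carries the cyclobutyl ring, C4 and N1, and C4 bears O7 and O8, with the formal negative charge on O8. The drawn bond that breaks is C4-C10. On the right stand two species: carbon dioxide and an anion that keeps the cyclobutyl ring. In that anion C10 and N1 are joined by a double bond, and O2 and O6 both bear a formal negative charge.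

How high should the climb be? The forecaster judged that so strongly stabilizing a group on C10 should keep the barrier within reach of warm but not harsh conditions.

Where on the path should the saddle point lie? The forecaster pictured C4-C10 considerably stretched there. It expected the carboxylate to bend toward linearity and C10 to flatten as conjugation with the nitro group developed. The forecaster argued that charge transfer into the nitro group would have to be well advanced before the bond was truly broken, so the transition state should lie on the late side of the path.

Now the energies. Energies are given in electronic energy at PBE0-D3(BJ)/def2-TZVP//B3LYP-D3(BJ)/ma-def2-SVP (with p functions on hydrogen) in a conductor-like polarizable continuum model of water and a barrier is counted from the reactant at its lowest located minimum, unless something else is named; the geometries were optimised in that medium too.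

For the climb itself, the calculation arrives at a 17.2 kcal/mol barrier in electronic energy above the reactant at its lowest located minimum at PBE0-D3(BJ)/def2-TZVP//B3LYP-D3(BJ)/ma-def2-SVP (with p functions on hydrogen) in a conductor-like polarizable continuum model of water. The blind forecast of 24.0 kcal/mol for the barrier in electronic energy above the reactant at its lowest located minimum at PBE0-D3(BJ)/def2-TZVP//B3LYP-D3(BJ)/ma-def2-SVP (with p functions on hydrogen) in a conductor-like polarizable continuum model of water turned out 6.8 kcal/mol too high.

And the balance of the whole step? Its computed value is a reaction energy that comes to 16.3 kcal/mol in electronic energy between the separate, relaxed molecules of the two sides at PBE0-D3(BJ)/def2-TZVP//B3LYP-D3(BJ)/ma-def2-SVP (with p functions on hydrogen) in a conductor-like polarizable continuum model of water.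

How long is the breaking bond at the saddle point? The path opens with C4-C10 measuring 1.58 Å at the reactant end of the path, and the optimised saddle point has C4-C10 measuring 2.30 Å at the transition state. The forecast of 2.15 Å for C4-C10 turned out 0.15 Å too short, which counts as a hit.

What do the neighbouring bonds and atoms look like at that point? The charges are IAO charges and the bond orders are of Wiberg's kind, in the IAO basis, at B3LYP-D3(BJ)/ma-def2-SVP (with p functions on hydrogen). The carbon dioxide end shows a bond order of 1.80 for O8-C4 at the transition state and a bond order of 1.81 for O7-C4. The nitro end shows a bond order of 1.30 for C10-N1, a bond order of 1.25 for N1-O2 and a bond order of 1.26 for N1-O6. For the carbon that departs, the calculation pairs a charge of 0.52 e on C4 at the reactant end of the path with a charge of 0.64 e on C4 at the transition state. For the carbon that stays, it pairs a charge of -0.12 e on C10 at the reactant end of the path with a charge of -0.21 e on C10 at the transition state.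

How far along is the path at the saddle point? The bond between the two carbons has a bond order of 0.21 for C4-C10. C4-C10 stands at 76% of its change in bond order. Along the path the bonds change in one stage. The blind forecast that the transition state would be late holds: this is a late transition state.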